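How high is the barrier for this step, `c1(ccccn1)/C(=[N:8]\[CH2:5]c1ccncc1)N.c1cc2c(cc1)C(=O)[N:7](C2=O)[O:4]>>c1c([CH:5]/[N:8]=C(/N)c2ccccn2)ccnc1.c1cc2c(cc1)C(=O)[N:7]([OH:4])C2=O`, and how long are C5-H5 and H5-O4 at the saddle point?

The forecaster thought C5-H5 would be clearly weakened, because the radical left on C5 should spread into the pyridine ring and through N8 into the carbon-nitrogen double bond. The forecaster had the drawings, the bonds that change, the method and what was asked, but no number.

Let us read the drawing for ourselves before we go on. In the substrate, C5 bears H5 and a pyridine ring and is bonded to N8. In the phthalimide oxyl, O4 is bonded to the imide nitrogen N7. C5-H5 breaks and H5-O4 forms.

Now back to the forecaster's reasoning. The forecaster expected the spread of the radical to reach the amidine and its second pyridine ring. It also expected the new oxygen-hydrogen bond to be only moderately strong, since the phthalimide oxyl should be fairly well stabilised. The forecaster reasoned that the barrier should be lower than at a simple benzylic position.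

One more thought entered the estimate. The forecaster pictured the two partners held together before the transfer. It assumed the amino group would bind to the imide carbonyls and that the rings would stack. The forecaster reasoned that some of this binding would be lost at the saddle point, and it concluded that the barrier would not vanish.

The lengths came from a separate argument. The forecaster reasoned that C5-H5 should be somewhat longer than H5-O4 in a transfer with no energy change, since the oxygen-hydrogen bond should be intrinsically shorter. The forecaster thought the transition state would be somewhat early, and that this would shorten C5-H5 and lengthen H5-O4. It expected the two distances to come out close to equal.

Now to the calculation, and let us take it one item at a time.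

The drawing shows a hydrogen atom transfer to the phthalimide N-oxyl radical.

The measure is gas-phase electronic energy, from the complex of the two partners.

The energies and structures were produced by the neural network potential OrbMol v2. The potential aims to copy ωB97M-V with def2-TZVPD. A small network trained on related steps at the potential's target DFT level corrected each electronic energy.

For the step as drawn the computation gives a 20.9 kcal/mol barrier, and the blind guess of 9.0 kcal/mol for the barrier lies 11.9 kcal/mol under the calculated value. A single conformer and arrangement of the partners was followed, and a lower one may exist.

Next comes an energy of reaction of -0.4 kcal/mol from start to end of the path, where the products remain together as one complex.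

Let us look at the heavier atoms around the hydrogen. The optimised structures show N8-C5 of length 1.46 Å at the start of the path, an N8-C5 distance of 1.41 Å at the saddle point and an N8-C5 distance of 1.35 Å at the product end. Beside the radical oxygen they show N7-O4 measuring 1.25 Å at the reactant end of the path, an N7-O4 distance of 1.31 Å at the saddle point and an N7-O4 distance of 1.36 Å at the end of the path.

Now for your two bonds. Take C5-H5: the computed geometries have a C5-H5 separation of 1.10 Å in the path's first minimum and a C5-H5 distance of 1.25 Å at the saddle point. The forecast of 1.27 Å for C5-H5 is 0.02 Å longer than the calculated value.

The other bond to H5 is H5-O4, and here the computation finds an H5-O4 length of 0.97 Å at the path's product end and an H5-O4 distance of 1.33 Å at the saddle. The guess of 1.26 Å for H5-O4 is 0.07 Å shorter than the calculated value. Zero-point energy is missing from the electronic energies, and a hydrogen moves in this step.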